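Question: for the hydrogen shift `C[c:1]1nc(O)[nH:3][cH:7]1>>C[C@@H:1]1N=C(O)[NH+:3]=[C-:7]1`, how does the computed barrier differ among the levels applied to one set of optimised structures?

Answer. The reactant `C[c:1]1[cH:7][nH:3]c(O)n1` is a five-membered ring of three carbon atoms and two nitrogen atoms. C1 bears the methyl group and is bonded to a ring nitrogen that has no hydrogen. C7, its neighbour in the ring, bears H7 and is bonded to N3, which carries a hydrogen of its own. The remaining ring carbon sits between the two nitrogen atoms and bears the hydroxy group. In the product `C[C@H:1]1[C-:7]=[NH+:3]C(O)=N1` the former H7 stands on C1, which now holds four substituents: the methyl group, the former H7, the ring nitrogen and C7. As drawn, C7 is left with a formal negative charge and N3 takes a formal positive charge.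

Reading the two structures side by side gives the bond changes. C7-H7 breaks and C1-H7 forms, so the hydrogen moves between two neighbouring ring carbons. At the saddle point C1, C7 and H7 make up a three-membered ring of reacting atoms, while N3 lies outside it. The methyl and hydroxy groups keep their places throughout.

The saddle point and the minima on both sides of it were optimised at B3LYP-D3(BJ)/def2-SVP; every other level is a single point on those structures. Two things are open. What does going from the geometry's own level to each of the other levels do to the barrier? And how high is the barrier at each of them?

One convention comes ahead of any energy: energies are given in electronic energy at B3LYP-D3(BJ)/def2-SVP in the gas phase, unless something else is named, and a barrier is counted from the minimum at the reactant end of the path.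

The shifts come next, starting with the level that keeps the basis set of the optimisation. For this hydrogen shift, going from B3LYP-D3(BJ)/def2-SVP to B3LYP/def2-SVP//B3LYP-D3(BJ)/def2-SVP, in electronic energy in the gas phase, moves the barrier, counted from the minimum at the reactant end of the path, by 0.1 kcal/mol, which counts as about the same. The next two levels share a basis set of their own. For the saddle point with H7 between C1 and C7, going from B3LYP-D3(BJ)/def2-SVP to M06-2X/def2-TZVP//B3LYP-D3(BJ)/def2-SVP, in electronic energy in the gas phase, lowers the barrier, counted from the minimum at the reactant end of the path, by 1.9 kcal/mol. For the third of these levels, going from B3LYP-D3(BJ)/def2-SVP to ωB97M-V/def2-TZVP//B3LYP-D3(BJ)/def2-SVP, in electronic energy in the gas phase, lowers the barrier, counted from the minimum at the reactant end of the path, by 4.0 kcal/mol.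

Now the barriers themselves, in the same order of levels. For the transfer of H7 the calculation finds that, keeping the structures of the saddle point and of the minima on both sides as B3LYP-D3(BJ)/def2-SVP gave them, the barrier in electronic energy above the minimum at the reactant end of the path in the gas phase is 61.5 kcal/mol at B3LYP-D3(BJ)/def2-SVP, 61.6 kcal/mol at B3LYP/def2-SVP, 59.7 kcal/mol at M06-2X/def2-TZVP and 57.5 kcal/mol at ωB97M-V/def2-TZVP.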